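Let us put on the board what the forecaster could see, and what not. It had the two drawn structures, the list of bonds that change, and the questions asked. It had no geometry and no energy from any calculation.

Here is the reaction with its labels: `N[CH:4]1N[C:1]1(O)[OH:8].C[CH:6]=[CH2:7]>>C[CH:6]([CH3:7])[CH:4](N)N[C:1](O)=[O:8]`. To name the players, partner A is `N[CH:4]1N[C:1]1(O)[OH:8]`, which bears C1, H8, C4 and O8, and partner B is `[CH2:7]=[CH:6]C`, which bears C6 and C7. The three-membered ring holds C4, C1 and a nitrogen. C1 carries two hydroxyl groups, and one of them is O8 with H8 on it. C4 carries an amino group. Reading across the arrow, O8-H8 breaks and C7-H8 forms, which puts the hydrogen on the methylene end of the alkene. C4-C1 breaks, which opens the ring, and C4-C6 forms as the new carbon-carbon link. The six atoms H8, O8, C1, C4, C6 and C7 make a closed loop.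

Now the reasoning from the structures alone. The forecaster pictured a group transfer of the ene type around that loop. It reasoned that an alkene with nothing but a methyl group on it would normally make such a transfer costly. The forecaster argued that opening the small ring and making a carbonyl group should bring the barrier down. It thought that the amino group on C4 would help that carbon carry whatever character develops there. For the position of the saddle point, the forecaster expected a large release of energy to pull it toward the reactants. It reasoned that the hydrogen would already have to be on the move for the carbonyl group to begin forming, so the guess was central. For the geometry, the forecaster expected the new carbon-carbon contact to be long and only partly made. It expected the oxygen-hydrogen bond to be stretched but still intact, with hydrogen transfer slightly in front.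

Then we turn to what the calculation gives. On the overall course, the path has a single stage. The saddle point shows lengths of 1.24 Å for C7-H8 and 2.55 Å for C4-C6 and 1.43 Å for O8-H8 and 1.69 Å for C4-C1 at the transition state. For reference, the path has O8-H8 measuring 0.98 Å at the reactant end of the path and C4-C1 measuring 1.48 Å. A word on definitions: by bond order is meant the Wiberg bond order in the IAO basis, by charge the IAO charge, at B3LYP-D3(BJ)/def2-SVP. On the two bonds to hydrogen, O8-H8 has covered 66% of the way to its product bond order at the transition state, and C7-H8 has covered 61% of the way to its product bond order. On the two carbon-carbon bonds, C4-C1 has covered 33% of the way to its product bond order, and C4-C6 has covered 23% of the way to its product bond order. Averaged over the loop, the four forming and breaking bonds have made 46% of their change in bond order on average. The vibration that carries the system over the top is a single imaginary frequency of 806i cm-1, and in it O8-H8 makes up 58% of the stretching of the four forming and breaking bonds in the imaginary mode.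

Next we need the height. For the energies, the level is ωB97M-V/def2-TZVP//B3LYP-D3(BJ)/def2-SVP in the gas phase and the energies are given in electronic energy, unless something else is named; a barrier is counted from the separated molecules. The calculation gives a 42.5 kcal/mol barrier in electronic energy above the separated molecules at ωB97M-V/def2-TZVP//B3LYP-D3(BJ)/def2-SVP in the gas phase. To see what the climb is made of, we split it into the two partners: the 70.2 kcal/mol of electronic energy to distort partner A, the 17.3 kcal/mol of electronic energy to distort partner B and the electronic interaction energy of -55.5 kcal/mol between them add up to the barrier of 32.0 kcal/mol in electronic energy above the separated molecules at B3LYP-D3(BJ)/def2-SVP in the gas phase.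

Now we go down the board item by item. On the height: the blind forecast of 29.0 kcal/mol for the barrier in electronic energy above the separated molecules at ωB97M-V/def2-TZVP//B3LYP-D3(BJ)/def2-SVP in the gas phase came out 13.5 kcal/mol too low. On the position of the saddle point: the blind forecast that the transition state would be central holds: this is a central transition state. On the new carbon-carbon contact: the blind forecast of 2.25 Å for C4-C6 at the transition state came out 0.30 Å too short. On the bond that gives up the hydrogen: the forecast of 1.20 Å for O8-H8 came out 0.23 Å too short.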